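What could the forecaster see, and what not? It saw two structures, the bonds that change between them, the level and the medium. It saw no number of the calculation, neither an energy nor a distance nor a charge.

The step as drawn is `CC(C)C[C:6](=[O:1])[SiH3:5]>>CC(C)C[C:6][O:1][SiH3:5]`. As drawn, from left to right, this step is a 1,2-shift of silicon from carbon to oxygen in an acylsilane.

Read from the left, C6 carries O1 by a double bond, holds the silyl group through Si5, and bears an isobutyl chain. Read from the right, Si5 sits on O1, O1 sits on C6, and C6 has two bonds, one to O1 and one to the chain. In the drawing Si5-C6 breaks and Si5-O1 forms, while C6-O1 drops to a single bond. The drawings give neither a height nor a distance. Anything said about those at this stage is inference, and it has to be marked as such.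

The forecaster reasoned that the affinity of silicon for oxygen would help the step. It argued that losing the carbonyl double bond and creating a carbene centre should cost more than that affinity pays back. The forecaster concluded that the product should lie above the reactant. The forecaster inferred that the transition state should then be late, closer to the product in geometry. The forecaster pictured silicon bridging C6 and O1 at that point. It thought that a large silicon atom could take up such a bridge readily. Si5-O1 should already be near an ordinary single bond there. Si5-C6 should be clearly stretched and still unbroken. The forecaster reasoned that the barrier must exceed the reaction energy. It judged that breaking the carbonyl pi bond and making a carbene would fix the height of the climb.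

Each of these claims now needs its number. Before any height, a sceptic asks what lies between the two ends: one saddle point or several? The path has a single stage. The saddle point on it has a single imaginary frequency of 135i cm-1.

What does it cost to reach each point? An energy needs its terms fixed before it can be read. What follows is electronic energy at ωB97M-V/def2-TZVP on geometries from B3LYP-D3(BJ)/def2-SVP in the gas phase wherever nothing else is named, with each barrier counted from the reactant at its lowest located minimum. How far apart do the two ends lie? The calculation gives a reaction energy of 27.7 kcal/mol in electronic energy between the separate, relaxed molecules of the two sides at ωB97M-V/def2-TZVP//B3LYP-D3(BJ)/def2-SVP in the gas phase. And how high is the pass between them? The computed climb is a barrier of 29.6 kcal/mol in electronic energy above the reactant at its lowest located minimum at ωB97M-V/def2-TZVP//B3LYP-D3(BJ)/def2-SVP in the gas phase. The blind forecast of 30.0 kcal/mol for the barrier in electronic energy above the reactant at its lowest located minimum at ωB97M-V/def2-TZVP//B3LYP-D3(BJ)/def2-SVP in the gas phase lies 0.4 kcal/mol over the calculated value and counts as a hit.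

An energy leaves the geometry open, and the distances come next. What has to be known is where Si5 stands between its two partners. The reactant has Si5-C6 measuring 1.95 Å at the reactant end of the path. The optimised saddle point has Si5-C6 measuring 2.08 Å at the transition state. The forecast of 2.30 Å for Si5-C6 is 0.22 Å longer than the calculated value.

Now the bond to oxygen. The product has Si5-O1 measuring 1.73 Å at the product end of the path. The saddle point has Si5-O1 measuring 1.81 Å at the transition state. The forecast of 1.95 Å for Si5-O1 is 0.14 Å longer than the calculated value and counts as a hit.

Distances are one measure, and the electrons are another, which still has to be pinned down. By bond order is meant the Wiberg bond order in the IAO basis, by charge the IAO charge, at B3LYP-D3(BJ)/def2-SVP. Where do the charges sit? The reactant end shows a charge of 0.53 e on Si5 at the reactant end of the path, a charge of 0.15 e on C6 and a charge of -0.37 e on O1. The saddle point shows a charge of 0.81 e on Si5 at the transition state, a charge of 0.06 e on C6 and a charge of -0.46 e on O1.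

What of the bonds themselves? The saddle point has a bond order of 0.48 for Si5-O1, a bond order of 0.45 for Si5-C6 and a bond order of 1.57 for C6-O1. How far have the two bonds travelled between their end values? Si5-O1 stands at 67% of its change in bond order, and Si5-C6 stands at 54% of its change in bond order. The two forming and breaking bonds have made 61% of their change in bond order on average, with a synchronicity of 0.90 at the transition state.

One more check concerns the motion across the saddle point. Of the stretching of the two forming and breaking bonds in the imaginary mode, Si5-O1 makes up 21%, and of the stretching of the two forming and breaking bonds in the imaginary mode, Si5-C6 makes up 79%.

Where, then, does the saddle point lie between the two ends? The blind forecast that the transition state would be late holds: the transition state is late.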